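I look at what is drawn: `[CH2:3]=[CH:5][CH:6]=[CH2:4].CC(=O)OC[CH:9]=[O:1]>>CC(=O)OC[C@@H:9]1[CH2:3][CH:5]=[CH:6][CH2:4][O:1]1`. The aldehyde `CC(=O)OC[CH:9]=[O:1]` has an acetoxymethyl group on C9. That carbon and O1 are its two reacting atoms. The diene end C3 carries two hydrogens in both members. The other end, C4, is where the members part. In `[CH2:3]=[CH:5][CH:6]=[CH2:4]` it bears a hydrogen. In `[CH2:3]=[CH:5]/[CH:6]=[CH:4]/[N+](=O)[O-]` it bears a nitro group. The change stands directly on an atom that gains a bond. C3-C9 forms. C4-O1 forms. A ring of six atoms closes in the product.

The forecaster reasoned from the structures alone. The forecaster reasoned that the diene would donate electron density into the carbonyl group. The forecaster pictured positive charge that would gather at C4. The forecaster argued that a nitro group would drain density from the whole diene. The forecaster argued that the group would be unwelcome on a carbon that should tolerate partial positive charge and accept O1. The forecaster concluded that the nitro member would have the higher barrier. The forecaster also guessed a size for the gap.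

What follows is electronic energy at ωB97M-V/def2-TZVP on geometries from B3LYP-D3(BJ)/def2-SVP in the gas phase, with each barrier counted from the separated molecules, wherever nothing else is named. The direction comes now: the blind forecast that the hydrogen member would have the lower barrier holds: the barrier in electronic energy above the separated molecules at ωB97M-V/def2-TZVP//B3LYP-D3(BJ)/def2-SVP in the gas phase for the nitro member, 26.6 kcal/mol, is higher than that for the hydrogen member, 23.5 kcal/mol. The blind forecast of 4.0 kcal/mol for the gap by which the hydrogen member would lie below the other, both barriers taken in electronic energy above the separated molecules at ωB97M-V/def2-TZVP//B3LYP-D3(BJ)/def2-SVP in the gas phase, came out 0.9 kcal/mol too large, which counts as a hit. With the nitro group on C4, the barrier in electronic energy above the separated molecules at ωB97M-V/def2-TZVP//B3LYP-D3(BJ)/def2-SVP in the gas phase of the nitro member lies 3.1 kcal/mol above that of the hydrogen member.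

I commit to the transition states now. The charges are IAO charges and the bond orders are of Wiberg's kind, in the IAO basis, at B3LYP-D3(BJ)/def2-SVP. I ask about C4-O1, the bond at the changed carbon, and then C3-C9. The two members are about the same in the share of its change in bond order that C3-C9 has made, the share of its change in bond order that C4-O1 has made, the charge on C9 and the charge on O1, all at the transition state. Within the nitro member, C3-C9 is further along than C4-O1 at the transition state of the nitro member. On the position along the path, the transition state is central in both members.

The changed carbon itself comes next. The charge on C4 at the transition state of the nitro member, 0.03 e, is more positive than that at the transition state of the hydrogen member, -0.13 e. I move to the opposite diene end. There the hydrogen member shows a charge of -0.29 e on C3 at the transition state of the hydrogen member, and the nitro member shows a charge of -0.27 e on C3 at the transition state of the nitro member.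

Now I go to where the step ends, at the closed ring. The reaction energy in electronic energy between the separate, relaxed molecules of the two sides at ωB97M-V/def2-TZVP//B3LYP-D3(BJ)/def2-SVP in the gas phase for the nitro member, -30.8 kcal/mol, is lower than that for the hydrogen member, -27.8 kcal/mol. One more pair of barriers remains: the barrier in electronic energy above the separated molecules at B3LYP-D3(BJ)/def2-SVP in the gas phase for the hydrogen member, 17.4 kcal/mol, is lower than that for the nitro member, 19.6 kcal/mol.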